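The diene `[CH2:5]=[CH:9]/[CH:8]=[CH:6]/Br` carries a bromine atom on C6, one terminus of its four-carbon chain C6, C8, C9, C5; the other terminus, C5, is a plain methylene end. In `[CH2:1]=[CH:2]C(=O)OC` the ester group sits on C2, and C1 is the unsubstituted methylene end of the alkene.

What must happen to reach `COC(=O)[C@@H:2]1[CH2:5][CH:9]=[CH:8][C@@H:6](Br)[CH2:1]1`? The bonds C5-C2 and C6-C1 form. C9-C8 rises to a double bond, while C5-C9, C8-C6 and C2-C1 each drop to a single bond. The product is a six-membered ring, with bromine on C6 and the ester group on C2. The path considered here is the exo one, with the ester carbonyl group s-cis to the reacting C2-C1 double bond.

How high should the climb be? The forecaster reasoned that bromine would do little for the diene and that the ester group would set the barrier. It expected a value in the middle of what such cycloadditions usually show, and it thought that the exo and s-cis arrangement might push this up somewhat. For the reaction energy, the forecaster argued that two pi bonds would be traded for two sigma bonds in an unstrained ring, and it expected the substituents to change that release of energy hardly at all.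

An energy needs a convention: barriers are counted from the separated molecules; unless something else is named they are given in electronic energy, in the gas phase, at ωB97M-V/def2-TZVP//B3LYP-D3(BJ)/def2-SVP. For this saddle point the calculation finds a 17.2 kcal/mol barrier in electronic energy above the separated molecules at ωB97M-V/def2-TZVP//B3LYP-D3(BJ)/def2-SVP in the gas phase. On the height of the climb, the blind forecast of 21.5 kcal/mol for the barrier in electronic energy above the separated molecules at ωB97M-V/def2-TZVP//B3LYP-D3(BJ)/def2-SVP in the gas phase was 4.3 kcal/mol too high. Across the whole step the result is a reaction energy in electronic energy between the separate, relaxed molecules of the two sides at ωB97M-V/def2-TZVP//B3LYP-D3(BJ)/def2-SVP in the gas phase that comes to -49.4 kcal/mol. The blind forecast of -38.0 kcal/mol for the reaction energy in electronic energy between the separate, relaxed molecules of the two sides at ωB97M-V/def2-TZVP//B3LYP-D3(BJ)/def2-SVP in the gas phase was 11.4 kcal/mol too high.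

Which kind of energy is meant? With vibrations in their ground state counted in, the same saddle point has a 19.1 kcal/mol barrier in electronic energy with zero-point energy above the separated molecules at ωB97M-V/def2-TZVP//B3LYP-D3(BJ)/def2-SVP in the gas phase. Thermal terms then lead to an 18.2 kcal/mol barrier in enthalpy above the separated molecules at ωB97M-V/def2-TZVP//B3LYP-D3(BJ)/def2-SVP in the gas phase.

The free energy of activation is the difference in free energy between the transition state and the chosen starting point, and it is the quantity that enters the rate constant. Here it appears as a 32.3 kcal/mol barrier in free energy (harmonic, 1 atm) above the separated molecules at ωB97M-V/def2-TZVP//B3LYP-D3(BJ)/def2-SVP in the gas phase. A different handling of the soft vibrations yields a 33.0 kcal/mol barrier in free energy (low modes after Grimme, 1 atm) above the separated molecules at ωB97M-V/def2-TZVP//B3LYP-D3(BJ)/def2-SVP in the gas phase. Changing the standard state as well leaves a 31.1 kcal/mol barrier in free energy (low modes after Grimme, 1 M) above the separated molecules at ωB97M-V/def2-TZVP//B3LYP-D3(BJ)/def2-SVP in the gas phase.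

From where is the barrier counted? The two partners can first settle into a complex, and from that zero the computed climb is a 19.7 kcal/mol barrier in electronic energy above the complex of the two partners at ωB97M-V/def2-TZVP//B3LYP-D3(BJ)/def2-SVP in the gas phase. In free energy the same starting point gives a 23.8 kcal/mol barrier in free energy (harmonic, 1 atm) above the complex of the two partners at ωB97M-V/def2-TZVP//B3LYP-D3(BJ)/def2-SVP in the gas phase.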